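How high is the barrier in this step, `C/[CH:6]=[CH:5]\[CH2:7][O:9]/[CH:3]=[CH:4]/c1cc(F)cc(F)c1>>C[C@H:6]([CH:5]=[CH2:7])[C@@H:4](c1cc(F)cc(F)c1)[CH:3]=[O:9]`, and what does its transition state look like?

The forecaster pictured six atoms moving in one cyclic array, with the new carbon-carbon bond closing as the carbon-oxygen bond opened.

As drawn, from left to right, this step is a Claisen-type [3,3]-sigmatropic rearrangement of an allyl vinyl or allyl aryl ether, sulfide or amine.

Let us pause and read the drawing atom by atom. O9 is an ether oxygen with two neighbours, C7 and C3. C7 is a methylene carbon joined to C5, and C5 is double-bonded to C6, which carries a methyl group. On the other side, C3 is double-bonded to C4, and C4 carries the difluorophenyl ring. Walking from C4 through C3, O9, C7 and C5 to C6 takes us over the six atoms of the ring in which the bonds form and break. Now the changes: C4-C6 forms and O9-C7 breaks. C3-O9 rises to a double bond, and C7-C5 rises to a double bond as well. C4-C3 drops to a single bond, and C5-C6 drops to a single bond too. That leaves the aldehyde `C=C[C@@H](C)[C@H](C=O)c1cc(F)cc(F)c1`.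

With the drawing in hand, we can return to the forecast. The forecaster reasoned that C4 would carry partial radical or benzylic character at the transition state. The difluorophenyl ring was thought to stabilize that character by delocalization. The fluorines were thought to change nothing in kind. The methyl group on C6 should give a small further stabilization. The forecaster judged that the cis double bond would take back part of that gain. It concluded that the barrier would lie somewhat under that of the unsubstituted parent ether. For the lengths, the forecaster argued that the aryl-stabilized C4 would be content to stay at a long distance from C6, so the forming bond should be slightly loose. The breaking O9-C7 bond should by then be stretched as well. The forecaster concluded that the transition state would be central.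

Now we turn to the calculation, and its terms come first. Energies are given in electronic energy at ωB97M-V/def2-TZVP//B3LYP-D3(BJ)/def2-SVP in the gas phase and a barrier is counted from the reactant at its lowest located minimum, unless something else is named. By bond order is meant the Wiberg bond order in the IAO basis, by charge the IAO charge, at B3LYP-D3(BJ)/def2-SVP.

How high is the climb, then? Level by level, the barrier in electronic energy above the reactant at its lowest located minimum in the gas phase, always with the saddle point and the minima on both sides as optimised at B3LYP-D3(BJ)/def2-SVP, comes to 25.1 kcal/mol at B3LYP-D3(BJ)/def2-SVP, 23.5 kcal/mol at B3LYP-D3(BJ)/6-31G(d), 32.4 kcal/mol at M06-2X/6-31G(d), 27.6 kcal/mol at PBE0-D3(BJ)/def2-TZVP and 31.2 kcal/mol at ωB97M-V/def2-TZVP. The blind forecast of 27.0 kcal/mol for the barrier in electronic energy above the reactant at its lowest located minimum at ωB97M-V/def2-TZVP//B3LYP-D3(BJ)/def2-SVP in the gas phase lies 4.2 kcal/mol under the calculated value. Over the whole step there is a reaction energy that comes to -14.2 kcal/mol in electronic energy between the reactant and the product, each at its lowest located minimum at ωB97M-V/def2-TZVP//B3LYP-D3(BJ)/def2-SVP in the gas phase.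

Next comes the saddle point itself, and we begin with the new bond. The optimised structure has a C4-C6 distance of 2.47 Å at the transition state. The forecast of 2.30 Å for C4-C6 is 0.17 Å shorter than the calculated value. The same bond ends the path with a C4-C6 distance of 1.57 Å at the product end of the path.

The bond that breaks starts with an O9-C7 distance of 1.43 Å at the reactant end of the path and reaches an O9-C7 distance of 2.03 Å at the transition state. On this carbon-oxygen distance, the forecast of 1.95 Å for O9-C7 is 0.08 Å shorter than the calculated value and counts as a hit.

What do the electrons do meanwhile? The saddle point carries a bond order of 0.24 for C4-C6 and a bond order of 0.35 for O9-C7. For the two new double bonds it has a bond order of 1.46 for C3-O9 and a bond order of 1.43 for C7-C5. For the two old double bonds it has a bond order of 1.41 for C4-C3 and a bond order of 1.50 for C5-C6. The oxygen O9 begins with a charge of -0.32 e on O9 at the reactant end of the path and comes to a charge of -0.42 e on O9 at the transition state. Its former partner C7 begins with a charge of -0.04 e on C7 at the reactant end of the path and comes to a charge of -0.14 e on C7 at the transition state.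

One last question is how the path is built and how far along the saddle point stands. The path has a single stage. Along the path C4-C6 lags behind O9-C7. C4-C6 has made 26% of its change in bond order at the transition state, and O9-C7 has made 62% of its change in bond order. On average the two forming and breaking bonds stand at 44% of their change in bond order. On the position of the saddle point, the blind forecast that the transition state would be central holds: the transition state is central.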